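Start with the drawing: `CC[C:1](C(=O)OC)=[N+:8]=[N-:4].CS[C:9]#[CH:3]>>CC[C@:1]1(C(=O)OC)[N:8]=[N:4][C:9](SC)=[CH:3]1`. On the diazo side, C1 carries an ethyl group and a methyl ester, and it is joined through N8 to the end nitrogen N4. On the alkyne side, C9 carries a methylthio group and C3 carries one hydrogen. The step drawn here, read from left to right, is a 1,3-dipolar cycloaddition of a diazo compound to an alkyne. Two bonds form, C1-C3 and N4-C9. C1-N8 drops to a single bond, and the C3-C9 triple bond becomes a double bond. The product is a five-membered ring.

From these structures, the forecaster mistakenly reasoned that C1 should be the electrophilic end, with the ester group pulling electron density from it; in a diazo compound the carbon is in fact the nucleophilic end. The methylthio group should push electron density toward C3, which on the forecaster's premise would pair that carbon with C1. This supposed matching should lower the barrier. Reaching C1 past its ethyl and ester groups should cost energy. Bending the linear alkyne and the linear diazo unit should cost energy too, and the ester should lose part of its conjugation as C1 pyramidalizes. For the overall energy, the forecaster reasoned that two pi bonds are traded for two new sigma bonds. That trade should make the step strongly downhill, and the new ring should hold back some of the gain.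

To put energies on this, the level is ωB97M-V/def2-TZVP//B3LYP-D3(BJ)/def2-SVP in the gas phase, the energies are given in electronic energy and a barrier is counted from the separated molecules, unless something else is named. The calculation gives a 14.1 kcal/mol barrier in electronic energy above the separated molecules at ωB97M-V/def2-TZVP//B3LYP-D3(BJ)/def2-SVP in the gas phase. The blind forecast of 20.0 kcal/mol for the barrier in electronic energy above the separated molecules at ωB97M-V/def2-TZVP//B3LYP-D3(BJ)/def2-SVP in the gas phase turned out 5.9 kcal/mol too high.

The count can also start somewhere else, at the complex of the two partners. Counted from there, the same saddle point has a 19.4 kcal/mol barrier in electronic energy above the complex of the two partners at ωB97M-V/def2-TZVP//B3LYP-D3(BJ)/def2-SVP in the gas phase. Counted from the complex of the two partners the barrier in electronic energy at B3LYP-D3(BJ)/def2-SVP in the gas phase is 7.4 kcal/mol higher than counted from the separated molecules. One caution: in a basis of this size each partner borrows the other's basis functions once the two are close, which lowers the complex and the transition state by a few kcal/mol against the separated molecules (basis-set superposition).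

Now keep the structures and change the method. Keeping the structures of the saddle point and of the minima on both sides as B3LYP-D3(BJ)/def2-SVP gave them, the barrier in electronic energy above the separated molecules in the gas phase is 10.7 kcal/mol at B3LYP-D3(BJ)/def2-SVP, 13.4 kcal/mol at B3LYP-D3(BJ)/def2-TZVP, 14.0 kcal/mol at M06-2X/6-311+G(d,p), 9.6 kcal/mol at PBE0-D3(BJ)/def2-SVP and 14.1 kcal/mol at ωB97M-V/def2-TZVP. Set against the numbers from the level of the geometries, from B3LYP-D3(BJ)/def2-SVP to B3LYP-D3(BJ)/def2-TZVP//B3LYP-D3(BJ)/def2-SVP the barrier, counted from the separated molecules, rises by 2.7 kcal/mol; both barriers are in electronic energy in the gas phase. In the second comparison, from B3LYP-D3(BJ)/def2-SVP to M06-2X/6-311+G(d,p)//B3LYP-D3(BJ)/def2-SVP the barrier, counted from the separated molecules, rises by 3.3 kcal/mol; both barriers are in electronic energy in the gas phase. In the third, from B3LYP-D3(BJ)/def2-SVP to PBE0-D3(BJ)/def2-SVP//B3LYP-D3(BJ)/def2-SVP the barrier, counted from the separated molecules, falls by 1.1 kcal/mol; both barriers are in electronic energy in the gas phase.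

Where does the step lead? The path ends with a reaction energy that comes to -44.4 kcal/mol in electronic energy between the minima at the two ends of the path at ωB97M-V/def2-TZVP//B3LYP-D3(BJ)/def2-SVP in the gas phase. It also shows a reaction energy that comes to -39.2 kcal/mol in electronic energy between the minima at the two ends of the path at B3LYP-D3(BJ)/def2-SVP in the gas phase. The calculation adds a reaction energy that comes to -48.8 kcal/mol in electronic energy between the separate, relaxed molecules of the two sides at ωB97M-V/def2-TZVP//B3LYP-D3(BJ)/def2-SVP in the gas phase. The blind forecast of -45.0 kcal/mol for the reaction energy in electronic energy between the separate, relaxed molecules of the two sides at ωB97M-V/def2-TZVP//B3LYP-D3(BJ)/def2-SVP in the gas phase turned out 3.8 kcal/mol too high.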